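`CC[C:6](=[CH2:7])[O:3][B:4](C)C.[CH2:9]=[O:8]`

The ring in which the bonds change holds six reacting atoms, O3, C6, C7, C9, O8 and B4, and the reaction as drawn is `CC[C:6](=[CH2:7])[O:3][B:4](C)C.[CH2:9]=[O:8]>>CC[C:6]([CH2:7][CH2:9][O:8][B:4](C)C)=[O:3]`. As drawn, from left to right, this step is an aldol addition of a boron enolate to an aldehyde over a ring of six in which boron passes from the enolate's oxygen to the aldehyde's. Two molecules stand on the left. One is a boron enolate, in which C7 is a terminal methylene carbon joined by a double bond to C6, and O3 links C6 to B4. The other is formaldehyde, with C9 joined to O8 by a double bond. One molecule stands on the right: an open-chain ketone whose carbonyl oxygen is O3, with a chain of C7 and C9 running from the carbonyl carbon C6 to O8, the oxygen that now bears boron. Two bonds are new on the product side: C7-C9 forms between the enolate's methylene carbon and the aldehyde's carbon, and B4-O8 forms between boron and the aldehyde's oxygen. One bond is gone: O3-B4 breaks. The drawing also changes three bonds between the same atoms: C7-C6 drops to a single bond, O8-C9 drops to a single bond, and C6-O3 rises to a double bond. At the reacting atoms, C6 bears an ethyl group, B4 bears two methyl groups, and C7 and C9 each bear two hydrogens. In this class two molecules become one; each reaction energy is the difference between the separate, relaxed molecules of the two sides: what the product side has, less what the reactant side has; the geometries, the harmonic frequencies and the energies all come from one level, B3LYP-D3(BJ)/def2-SVP in the gas phase; each species counts as an ideal gas at 1 atm, 298.15 K; what is called the entropy term is minus the temperature times the change of entropy: plus where entropy is lost, minus where it is gained. This step has an electronic reaction energy of -37.4 kcal/mol; in free energy it stands at -22.1 kcal/mol: a correction of +15.3 kcal/mol. The entropy term, taken alone, is +11.8 kcal/mol: joining two molecules into one turns translation and rotation into vibration; the remaining +3.5 kcal/mol of the correction comes from zero-point energy and thermal enthalpy. Leaving the class aside and counting all 30,148 computed steps in which two molecules become one, none larger than 28 non-hydrogen atoms, the corrections centre on a median of +18.1 kcal/mol, with four in five between +16.0 kcal/mol and +19.8 kcal/mol; a step of an unknown class can go by the rule by the count of molecules: add 18.1 kcal/mol to its electronic reaction energy, with a margin of 2.1 kcal/mol. That margin comes from the classes counted, most of them cycloadditions, and does not hold for every class: many steps that join two molecules add only about 15 kcal/mol. Narrowed to this class (70 counted steps) the median correction is +16.3 kcal/mol and four in five fall between +15.0 kcal/mol and +16.9 kcal/mol; the step told here stands inside that range. For a further step of the class: add 16.3 kcal/mol to its electronic reaction energy to obtain the one in free energy; margin 1.3 kcal/mol, and at least four in five of the counted corrections lie that near the median; what the margin covers is the correction's spread, not the error of a reaction energy. On this step, by the count of molecules alone, -37.4 kcal/mol plus 18.1 kcal/mol gives -19.3 kcal/mol, which lies 2.8 kcal/mol from the computed -22.1 kcal/mol: outside the count's margin of 2.1 kcal/mol. By the class's median, -37.4 kcal/mol plus 16.3 kcal/mol, the estimate for this step is -21.1 kcal/mol: a gap of 1.0 kcal/mol to the computed -22.1 kcal/mol, inside the class's margin of 1.3 kcal/mol; on this step the class's rule is the closer of the two.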